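`CO[C:2]([C:8](C)=[CH2:5])=[CH2:4].[CH2:6]=[O:7]>>CO[C:2]1=[C:8](C)[CH2:5][O:7][CH2:6][CH2:4]1`

`COC(=O)[C:2]([C:8](C)=[CH2:5])=[CH2:4].[CH2:6]=[O:7]>>COC(=O)[C:2]1=[C:8](C)[CH2:5][O:7][CH2:6][CH2:4]1`

The two reactions shown share their class: either one, taken from left to right as drawn, is a hetero-Diels-Alder reaction of a diene with a heterodienophile.

Both members share one left-hand partner, formaldehyde, with a double bond between C6 and O7. They also share the frame of the other partner: a chain of four carbons, C4, C2, C8 and C5, in which C4-C2 and C8-C5 are double bonds and C2-C8 is a single bond, with a methyl group on C8. The right-hand side of either reaction is one molecule, a six-membered ring with one oxygen in it. The ring atoms in sequence are C2, C8, C5, O7, C6 and C4. Two bonds are new on the right-hand side: C4-C6 forms and C5-O7 forms. C6-O7 drops to a single bond, C4-C2 drops to a single bond, C8-C5 drops to a single bond, and C2-C8 rises to a double bond. The one change between the members is the group on C2. The methoxy member carries a methoxy group there, bonded through its oxygen; the methoxycarbonyl member carries a methoxycarbonyl group, bonded through its carbonyl carbon. On both sides of each reaction that group stands directly on C2, an atom whose bonds change. C4 and C8 are the neighbours of C2, and C5, C6 and O7 lie further off.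

Right-hand side less left-hand side, taken between the separate, relaxed molecules of the two sides: that is either member's reaction energy; neither the level nor the medium changes: each number is a reaction energy at B3LYP-D3(BJ)/def2-SVP in the gas phase; neither kind of energy has structures of its own: structures and harmonic frequencies are those of B3LYP-D3(BJ)/def2-SVP; lower means more negative or less positive, and a lower member is named only where the two differ by more than 1.0 kcal/mol; free energy is meant at 298.15 K, with each molecule as an ideal gas at 1 atm; where two molecules become one, the free motion of two is traded for vibration in one, and the entropy so lost puts the reaction energy in free energy above the electronic one.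

In electronic energy, -29.4 kcal/mol is computed as the reaction energy of the methoxy member, -37.4 kcal/mol as that of the methoxycarbonyl member; the difference comes to 8.0 kcal/mol, and the lower value belongs to the methoxycarbonyl member.

In free energy the methoxy member shows a reaction energy of -11.9 kcal/mol, the methoxycarbonyl member one of -19.2 kcal/mol: the methoxycarbonyl member is lower in reaction energy by 7.3 kcal/mol.

Run the methoxycarbonyl member's reaction forwards and the methoxy member's backwards, on paper: the energy of that exchange is the methoxycarbonyl member's reaction energy less the methoxy member's.

The methoxy member's reaction energy shifts by +17.5 kcal/mol between electronic energy and free energy; the methoxycarbonyl member's shifts by +18.2 kcal/mol; the difference was -8.0 kcal/mol and becomes -7.3 kcal/mol: a change of 0.7 kcal/mol.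

In this class, where 479 pairs of 470 reactions are counted, signs aside, the median is 18.9 kcal/mol for a reaction energy's shift and 0.3 kcal/mol for a difference's change, and 0.7 kcal/mol bounds the change in eight pairs out of ten; for the 337 pairs that can be ranked in electronic energy, the ranking in free energy is the same in 317, reversed in none and too close to call in 20; this pair was itself counted.

Looking ahead to the next pair of this class, the difference in electronic energy is kept as the estimate in free energy, with 0.7 kcal/mol either way covering eight cases out of ten; the lower member stays the lower in 317 of 337 pairs that can be ranked; for a single reaction energy the median shift is 18.9 kcal/mol, two times the difference's 0.3 kcal/mol or more; whether the harmonic treatment is right in itself, these counts do not say.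

The rule, applied to this pair, misses by 0.7 kcal/mol, within the 0.7 kcal/mol allowed; and the methoxycarbonyl member keeps the lower reaction energy from electronic energy to free energy.

How often such an estimate holds was counted on some computed cases of the class; for further cases it may hold less often.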